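Student: Which bonds have to break and which have to form in `O=[S:8]1(=O)[CH2:9][CH:3]=[CH:5][CH:10]=[C:4](c2ccoc2)[CH2:2]1>>O=[S:8]=O.c1cc([C:4](/[CH:10]=[CH:5]\[CH:3]=[CH2:9])=[CH2:2])co1`?

Tutor: Two bonds have to break, C9-S8 and C2-S8, and no bond has to form between atoms that start unbonded. As drawn, from left to right, this step is a cheletropic loss of sulfur dioxide from a 2,7-dihydrothiepine 1,1-dioxide to a hexa-1,3,5-triene whose middle double bond is cis along the chain.

The reactant `O=[S:8]1(=O)[CH2:9][CH:3]=[CH:5][CH:10]=[C:4](c2ccoc2)[CH2:2]1` is a single seven-membered ring. S8 carries two oxygens and is bonded to the methylene carbons C9 and C2. From C9 the ring runs through C3, C5, C10 and C4 back to C2, with double bonds at C3-C5 and C10-C4. C4 bears a furan ring, joined through a ring carbon one atom removed from the furan oxygen, and C3, C5 and C10 each bear one hydrogen.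

The product side holds two molecules. One is sulfur dioxide, `O=[S:8]=O`, in which S8 is bonded to its two oxygens alone. The other is the open-chain triene `[CH2:9]=[CH:3]/[CH:5]=[CH:10]\[C:4](=[CH2:2])c1ccoc1`, six carbons long from C9 to C2, with methylene ends at C9 and C2 and the furan ring on C4. Along that chain C3-C5 drops to a single bond, and C10-C4 drops to a single bond. C9-C3 rises to a double bond, C5-C10 rises to a double bond, and C4-C2 rises to a double bond.

Reaction energies are differences between the separate, relaxed molecules of the two sides; the comparison is of electronic energies in the gas phase; the geometries come from B3LYP-D3(BJ)/def2-SVP and stay the same at both levels. This step's reaction energy reads 7.2 kcal/mol at B3LYP/def2-SVP and 17.1 kcal/mol at B3LYP-D3(BJ)/def2-SVP; the shift is +9.9 kcal/mol. Over 137 counted steps of this class, the median shift is +8.9 kcal/mol, with eight of ten between +8.4 kcal/mol and +9.9 kcal/mol; this step is among those counted and lies at the upper end of that span. For a further step of this class, the estimate of the reaction energy at B3LYP-D3(BJ)/def2-SVP is the value at B3LYP/def2-SVP plus 8.9 kcal/mol, allowing 1.0 kcal/mol, as far as that span reaches from the median; the margin is on the shift between the two levels alone, not on how accurate either level is. On this step: 7.2 kcal/mol plus 8.9 kcal/mol gives 16.1 kcal/mol; the calculation at B3LYP-D3(BJ)/def2-SVP has 17.1 kcal/mol, a gap of 1.0 kcal/mol, inside the margin.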